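`CC(C)(C)[CH:8]=[C:7]=O.CC(F)=[C:6]=[O:9]`

C8-C6, C7-O9, C8-C7, C6-O9: which of these have to be made and which broken in `CC(C)(C)[CH:8]=[C:7]=O.CC(F)=[C:6]=[O:9]>>C/C(F)=[C:6]1/[C@H:8](C(C)(C)C)[C:7](=O)[O:9]1`, and what barrier comes with it?

As drawn, from left to right, this step is a [2+2] cycloaddition of two ketenes to a 4-alkylidene beta-lactone (the diketene type).

Take the two bonds to make: C8-C6 forms, and C7-O9 forms. The other two on your list stay in place as bonds: C8-C7 drops to a single bond, and C6-O9 drops to a single bond.

Now look at the two molecules. The one that supplies C7 and C8 is a ketene with a tert-butyl group. C8 carries that group and one hydrogen and is doubly bonded to C7, and C7 is doubly bonded in turn to its own oxygen. The one that supplies C6 and O9 is also a ketene. C6 is doubly bonded to O9 on one side and, on the other, to a carbon that carries a methyl group and a fluorine atom.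

The pairing runs across the two molecules. C8, the substituted end of the tert-butyl ketene, meets C6, the middle carbon of the other ketene. C7, the middle carbon of the tert-butyl ketene, meets O9, the oxygen end of the other.

What is new in the product is a four-membered ring of C6, C8, C7 and O9. C8 now bears the tert-butyl group, one hydrogen, C6 and C7, and the drawing gives it a fixed configuration. C7 keeps its oxygen as a carbonyl group and now bears O9 as well. C6 bears O9 and C8 in the ring, and its double bond to the carbon with the methyl group and the fluorine atom now stands outside the ring.

Counted from the separated molecules; in this class two molecules meet at the saddle point; all at B3LYP-D3(BJ)/def2-SVP in the gas phase, the geometries and harmonic frequencies too. Zero-point energy is what a molecule's vibrations keep at absolute zero; a barrier takes in its change from starting point to saddle point. The barrier goes from 5.8 kcal/mol in electronic energy to 7.3 kcal/mol with zero-point energy: by +1.5 kcal/mol. 272 reactions of the class are counted: their median correction is +1.3 kcal/mol, and four of five run from +0.8 kcal/mol to +1.9 kcal/mol. A margin of 0.6 kcal/mol around the electronic barrier plus 1.3 kcal/mol took in at least four in five of these reactions: keep it for a further reaction. Here: 5.8 kcal/mol plus 1.3 kcal/mol makes 7.1 kcal/mol, against 7.3 kcal/mol computed: 0.2 kcal/mol apart, inside the margin.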